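What could the forecaster see? The two drawn molecules, the list of bonds that change, and the question. It saw no energy and no geometry. I start from the same place.

Partner A is `N[CH:9](N)[NH2:6]`, which bears N6, H6, H9 and C9, and partner B is `[CH2:4]=[CH:7]C`, which bears C4 and C7. I read the structures. C9 carries three nitrogen atoms and the hydrogen H9. One of those nitrogens is N6, and it carries H6. On the other molecule, C4 is the terminal carbon of the double bond and C7 is the internal one, with a methyl group on it. The products are `[NH:6]=[C:9](N)N` and `C[CH2:7][CH3:4]`. So two hydrogens move across. H9-C9 breaks and H6-N6 breaks. C7-H9 forms and C4-H6 forms. The reacting atoms C4, C7, H9, C9, N6 and H6 close a ring of six.

Now the forecaster's reasoning. The forecaster pictured H9 as hydride-like, since three amino groups sit on C9. It thought of H6 as the protic partner. The forecaster reasoned that the two transfers would complement each other through the cycle. It expected that to ease the barrier relative to transfers out of ordinary alkanes or alcohols. It also expected the non-polar alkene to keep the barrier well above that of simple additions. The forecaster concluded that the transition state should lie about midway between the two ends. It expected both donor bonds to be stretched there, and it guessed a length for each.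

I go to the geometry. I take the donor carbon and its hydrogen. The path starts with H9-C9 measuring 1.11 Å at the reactant end of the path, and the saddle point shows H9-C9 measuring 1.42 Å at the transition state. On this bond, the forecast of 1.33 Å for H9-C9 was 0.09 Å too short, which counts as a hit.

Next, the nitrogen and its hydrogen. The optimised structures have H6-N6 measuring 1.02 Å at the reactant end of the path and H6-N6 measuring 1.17 Å at the transition state. The forecast of 1.28 Å for H6-N6 was 0.11 Å too long, which counts as a hit.

What about the two new bonds? As for their lengths, C4-H6 at the transition state, 1.56 Å, is longer than C7-H9, 1.30 Å. The motion over the saddle point has a single imaginary frequency of 1406i cm-1.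

How far has each bond come? I need a definition before I go on: charges are IAO charges and bond orders are Wiberg bond orders in the IAO basis, at B3LYP-D3(BJ)/def2-SVP. Then, for the breaking pair, H9-C9 stands at 57% of its change in bond order at the transition state, and H6-N6 stands at 33% of its change in bond order. For the forming pair, C7-H9 stands at 56% of its change in bond order, and C4-H6 stands at 32% of its change in bond order. I also note that on average the four forming and breaking bonds stand at 44% of their change in bond order. Where the saddle point lies on the path is the next question: the blind forecast that the transition state would be central holds: the saddle point is central.

Does charge move between the molecules? In the calculation, partner A has given up 0.21 e of charge at the transition state.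

Now the energies. One convention comes in here: what follows is electronic energy at ωB97M-V/def2-TZVP on geometries from B3LYP-D3(BJ)/def2-SVP in the gas phase wherever nothing else is named, with each barrier counted from the complex of the two partners. I ask what each molecule pays to reach its shape at the saddle point. Here the electronic distortion energy of partner B at B3LYP-D3(BJ)/def2-SVP in the gas phase, 17.1 kcal/mol, is smaller than that of partner A, 42.3 kcal/mol. Against that stands an electronic interaction energy of -25.9 kcal/mol between the two distorted partners at the transition state at B3LYP-D3(BJ)/def2-SVP in the gas phase. Counted from the free molecules, the calculation gives a barrier in electronic energy above the separated molecules at B3LYP-D3(BJ)/def2-SVP in the gas phase that comes to 33.4 kcal/mol. Between the ends of the path I find a -23.3 kcal/mol reaction energy in electronic energy between the minima at the two ends of the path at ωB97M-V/def2-TZVP//B3LYP-D3(BJ)/def2-SVP in the gas phase. The height of the climb is what remains. It is a barrier in electronic energy above the complex of the two partners at ωB97M-V/def2-TZVP//B3LYP-D3(BJ)/def2-SVP in the gas phase that comes to 48.5 kcal/mol. For that height, the blind forecast of 32.0 kcal/mol for the barrier in electronic energy above the complex of the two partners at ωB97M-V/def2-TZVP//B3LYP-D3(BJ)/def2-SVP in the gas phase was 16.5 kcal/mol too low.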